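`C/[CH:7]=[C:4](\C(N)=O)[O:5][C:1](=O)O`

Four atoms make up the ring in which the bonds change at the saddle point: C7, C4, O5 and C1. The reactant `C/[CH:7]=[C:4](\C(N)=O)[O:5][C:1](=O)O` carries a carbonic acid group on the oxygen O5 of an enol unit, in which C4 also bears the amide group and C7 bears a methyl group and a hydrogen. The product is `C[CH:7]([C:1](=O)O)[C:4](C(N)=O)=[O:5]`. Reading one structure against the other gives the whole event. C7-C1 forms, and C1-O5 breaks. C4-O5 rises to a double bond, while C7-C4 drops to a single bond. The carboxyl carbon thus passes from oxygen to carbon across the enol unit, and a keto acid results.

The saddle point and the minima on either side of it were optimised at B3LYP-D3(BJ)/def2-SVP in the gas phase; every other level discussed below is a single point on those structures. Two questions remain open for a case of this kind. How high is the barrier of this migration? And by how much does the number differ from one level to another?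

A convention is needed at this point: what follows is electronic energy at B3LYP-D3(BJ)/def2-SVP in the gas phase wherever nothing else is named, with each barrier counted from the minimum at the reactant end of the path.

The dispersion term is the natural place to start: at B3LYP-D3(BJ)/def2-SVP, in electronic energy, the D3(BJ) dispersion term moves the barrier, counted from the minimum at the reactant end of the path, by 0.1 kcal/mol, which counts as about the same. Next, the change to another level with the triple-zeta basis: set against B3LYP-D3(BJ)/def2-SVP, M06-2X/def2-TZVP//B3LYP-D3(BJ)/def2-SVP raises the barrier, counted from the minimum at the reactant end of the path, by 4.0 kcal/mol, both in electronic energy in the gas phase. For the remaining level, set against B3LYP-D3(BJ)/def2-SVP, ωB97M-V/def2-TZVP//B3LYP-D3(BJ)/def2-SVP moves the barrier, counted from the minimum at the reactant end of the path, by 0.8 kcal/mol, which counts as about the same, both in electronic energy in the gas phase.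

The barriers themselves can now be set out in that order of levels. In the calculation, with the saddle point and the minima on both sides kept as optimised at B3LYP-D3(BJ)/def2-SVP, the barrier in electronic energy above the minimum at the reactant end of the path in the gas phase comes to 56.4 kcal/mol at B3LYP-D3(BJ)/def2-SVP, 56.3 kcal/mol at B3LYP/def2-SVP, 60.4 kcal/mol at M06-2X/def2-TZVP and 57.2 kcal/mol at ωB97M-V/def2-TZVP.

What of the reaction energy? At the geometry's own level the step has a reaction energy of -9.2 kcal/mol in electronic energy between the minima at the two ends of the path at B3LYP-D3(BJ)/def2-SVP in the gas phase. With the dispersion term left out, the calculation yields a reaction energy of -8.7 kcal/mol in electronic energy between the minima at the two ends of the path at B3LYP/def2-SVP//B3LYP-D3(BJ)/def2-SVP in the gas phase. The third level assigns the step a reaction energy of -8.1 kcal/mol in electronic energy between the minima at the two ends of the path at M06-2X/def2-TZVP//B3LYP-D3(BJ)/def2-SVP in the gas phase. The fourth level returns a reaction energy of -10.5 kcal/mol in electronic energy between the minima at the two ends of the path at ωB97M-V/def2-TZVP//B3LYP-D3(BJ)/def2-SVP in the gas phase.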